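The bonds to be made and broken are named by the atom labels of the reaction as drawn: `COC(=O)[C:2]#[N+:8][N-:1]C.C[C:5]#[C:4]c1ccco1>>COC(=O)[c:2]1[n:8][n:1](C)[c:5](C)[c:4]1-c1ccco1`. The step drawn here, read from left to right, is a 1,3-dipolar cycloaddition of a nitrile imine to an alkyne. Two bonds have to be made, C2-C4 and N1-C5. As drawn, none has to be broken outright. The dipole, `C[N-:1][N+:8]#[C:2]C(=O)OC`, offers a chain of three reacting atoms: C2, N8 and N1. C2 carries a methyl ester group and is triply bonded to N8, which bears a formal positive charge. The methyl group of that ester is on oxygen, and its carbonyl carbon is the atom joined to C2. N8 is singly bonded to N1, which bears a formal negative charge and a methyl group. The alkyne, `C[C:5]#[C:4]c1ccco1`, is unsymmetrically substituted: its triple bond C4-C5 has a methyl group on C5 and a furan ring on C4, attached through the ring carbon next to the furan oxygen. In the product, `COC(=O)[c:2]1[n:8][n:1](C)[c:5](C)[c:4]1-c1ccco1`, the new bonds close a pyrazole ring of five atoms, drawn with no formal charges. In that ring C2 bears the ester group, C4 the furan ring, C5 and N1 a methyl group each, and N8 no substituent. C2-N8 and C4-C5, triple bonds in the reactants, are ring bonds here. Counted from the separated molecules: electronic energies, gas phase, geometries from B3LYP-D3(BJ)/def2-SVP throughout. This step's barrier is 4.4 kcal/mol at B3LYP-D3(BJ)/def2-SVP and 8.3 kcal/mol at B3LYP-D3(BJ)/def2-TZVP: it moves by +3.9 kcal/mol. That move has a median of +2.5 kcal/mol in its class (112 steps computed alike) and runs from +2.0 kcal/mol to +3.6 kcal/mol in eight of ten: this step lies over the upper end of that span. For a next step computed alike expect the barrier at B3LYP-D3(BJ)/def2-TZVP within 1.1 kcal/mol of its barrier at B3LYP-D3(BJ)/def2-SVP plus the class's median: it held in eight of ten or more of these steps. If nothing is added, this step's barrier at B3LYP-D3(BJ)/def2-SVP is 3.9 kcal/mol off the one at B3LYP-D3(BJ)/def2-TZVP; adding the median gives 6.9 kcal/mol and leaves 1.4 kcal/mol: outside the allowance. The 112 steps counted do not include this step.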